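`CC(C)(C)[N:1]=[N+:6]=[N-:5].C[C:4]1=[CH:9]C1>>CC(C)(C)[N:1]1[N:6]=[N:5][C@:4]2(C)C[C@H:9]12`

`CC[N:1]=[N+:6]=[N-:5].C[C:4]1=[CH:9]C1>>CC[N:1]1[N:6]=[N:5][C@:4]2(C)C[C@H:9]12`

Taken from left to right as drawn, the one reaction is a 1,3-dipolar cycloaddition of an azide to an alkene and so is the other.

One group separates the two drawings: the tert-butyl member has a tert-butyl group on N1 of its azide, and the ethyl member has an ethyl group on that atom. The left-hand side of each reaction holds two separate molecules. One is the azide, a chain of three nitrogen atoms running N1, N6, N5, with a formal positive charge on N6 and a formal negative charge on N5. The other is a three-membered carbon ring with a double bond C9-C4 and a methyl group on C4. The right-hand side of each reaction holds one molecule, in which a five-membered ring of N1, N6, N5, C4 and C9 shares the C9-C4 edge with the three-membered ring. In both members, two new bonds appear on the right-hand side: N1-C9 and N5-C4. C9-C4 drops to a single bond, and so does N1-N6. The formal charges on N6 and N5 are gone. On both sides of each reaction, the changed group stands directly on N1, one of the atoms whose bonds change: at the end of the azide chain on the left, and as a ring substituent on the right.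

Reaction energies are ranked with their signs, the more negative being the lower, and not ranked at 1.0 kcal/mol or less apart; only the level changes; the reaction energies stay electronic and in the gas phase; at neither level is a structure relaxed again: reactants and products stand as optimised at B3LYP-D3(BJ)/def2-SVP; one definition serves both members: right-hand side less left-hand side, taken between the separate, relaxed molecules of the two sides.

Taken at B3LYP/def2-SVP, the reaction energy is -43.3 kcal/mol in the tert-butyl member's case and -46.4 kcal/mol in the ethyl member's, so that the ethyl member lies 3.1 kcal/mol lower.

The reaction energies at B3LYP-D3(BJ)/def2-SVP are -50.6 kcal/mol (the tert-butyl member) and -52.6 kcal/mol (the ethyl member); the two differ by 2.0 kcal/mol, with the ethyl member the lower.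

Run the ethyl member's reaction forwards and the tert-butyl member's backwards, on paper: the energy of that exchange is the ethyl member's reaction energy less the tert-butyl member's.

The tert-butyl member's reaction energy shifts by -7.3 kcal/mol between B3LYP/def2-SVP and B3LYP-D3(BJ)/def2-SVP; the ethyl member's shifts by -6.2 kcal/mol: the difference goes from -3.1 kcal/mol to -2.0 kcal/mol, a change of 1.1 kcal/mol.

From 505 reactions of this class 490 pairs were formed and counted: by size, reaction energies shift by 7.2 kcal/mol in the median and differences change by 0.7 kcal/mol; eight in ten differences change by no more than 1.2 kcal/mol; a lower member can be named at B3LYP/def2-SVP in 353 pairs: at B3LYP-D3(BJ)/def2-SVP the same member is lower in 310, the other in none, and the call is too close in 43; that count includes this pair.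

In the case of one more pair from this class, carry the difference at B3LYP/def2-SVP over unchanged; eight times out of ten the difference at B3LYP-D3(BJ)/def2-SVP lies within 1.2 kcal/mol of that; of the 353 ranked pairs the ranking survives in 310; one reaction energy alone shifts by 7.2 kcal/mol in the median, at least double the 0.7 kcal/mol of a difference; agreement between the two settings is counted; the accuracy of either level is a separate matter.

Held against that rule, this pair's difference changes by 1.1 kcal/mol, within the rule's 1.2 kcal/mol; at B3LYP/def2-SVP as at B3LYP-D3(BJ)/def2-SVP, the lower reaction energy belongs to the ethyl member.

How often such an estimate holds was counted on some computed cases of the class; for further cases it may hold less often.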